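`CC(=O)[C:7]#[N+:3][O-:1].O=C/[CH:5]=[CH:6]/c1ccco1`

I start with the ring of five reacting atoms at the saddle point: O1, N3, C7, C6, C5. Three of them come from `CC(=O)[C:7]#[N+:3][O-:1]`, where C7 carries an acetyl group and O1 carries the formal negative charge. Two come from `O=C/[CH:5]=[CH:6]/c1ccco1`, where C5 bears the aldehyde group and C6 bears the furyl ring.

Now the bonds. C7-C6 forms. O1-C5 forms. That makes two new bonds. C7-N3 drops to a double bond. C6-C5 drops to a single bond. I write down the result: `CC(=O)[C:7]1=[N:3][O:1][C@@H:5](C=O)[C@@H:6]1c1ccco1`. The aldehyde group sits on the carbon next to the ring oxygen, the furyl ring on the carbon next to C7.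

The saddle point and the minima on both sides were optimised at B3LYP-D3(BJ)/def2-SVP. Every other level is a single point on those structures. How high is the barrier, and what energy does the step set free? One convention before any number: energies are given in electronic energy at B3LYP-D3(BJ)/def2-SVP in the gas phase, unless something else is named, and a barrier is counted from the separated molecules.

At the level of the geometries I get a barrier in electronic energy above the separated molecules at B3LYP-D3(BJ)/def2-SVP in the gas phase that comes to 9.3 kcal/mol. For the whole step there is a reaction energy in electronic energy between the separate, relaxed molecules of the two sides at B3LYP-D3(BJ)/def2-SVP in the gas phase that comes to -34.6 kcal/mol.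

What do the other levels give? I go through them by name. I begin with the second basis set under an unchanged method, which yields a barrier in electronic energy above the separated molecules at B3LYP-D3(BJ)/def2-TZVP//B3LYP-D3(BJ)/def2-SVP in the gas phase that comes to 13.8 kcal/mol. As for the shift, in electronic energy in the gas phase, the change from B3LYP-D3(BJ)/def2-SVP to B3LYP-D3(BJ)/def2-TZVP//B3LYP-D3(BJ)/def2-SVP raises the barrier, counted from the separated molecules, by 4.5 kcal/mol. The reaction side has a reaction energy in electronic energy between the separate, relaxed molecules of the two sides at B3LYP-D3(BJ)/def2-TZVP//B3LYP-D3(BJ)/def2-SVP in the gas phase that comes to -29.3 kcal/mol.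

Next the plain variant, which brings a barrier in electronic energy above the separated molecules at B3LYP/6-31G(d)//B3LYP-D3(BJ)/def2-SVP in the gas phase that comes to 17.2 kcal/mol. Against the starting level, in electronic energy in the gas phase, the change from B3LYP-D3(BJ)/def2-SVP to B3LYP/6-31G(d)//B3LYP-D3(BJ)/def2-SVP raises the barrier, counted from the separated molecules, by 7.9 kcal/mol.

Next a different method on the starting basis set. Here in electronic energy in the gas phase, the change from B3LYP-D3(BJ)/def2-SVP to PBE0-D3(BJ)/def2-SVP//B3LYP-D3(BJ)/def2-SVP moves the barrier, counted from the separated molecules, by 0.1 kcal/mol, which counts as about the same.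

Then comes a barrier in electronic energy above the separated molecules at M06-2X/6-31G(d)//B3LYP-D3(BJ)/def2-SVP in the gas phase that comes to 12.7 kcal/mol. Set beside the starting level, in electronic energy in the gas phase, the change from B3LYP-D3(BJ)/def2-SVP to M06-2X/6-31G(d)//B3LYP-D3(BJ)/def2-SVP raises the barrier, counted from the separated molecules, by 3.4 kcal/mol. Its single points for the two sides leave a reaction energy in electronic energy between the separate, relaxed molecules of the two sides at M06-2X/6-31G(d)//B3LYP-D3(BJ)/def2-SVP in the gas phase that comes to -47.0 kcal/mol.

One level remains. For it, in electronic energy in the gas phase, the change from B3LYP-D3(BJ)/def2-SVP to ωB97M-V/def2-TZVP//B3LYP-D3(BJ)/def2-SVP raises the barrier, counted from the separated molecules, by 4.5 kcal/mol. Outside that comparison, ωB97M-V/def2-TZVP, which benchmarks usually find more accurate, gives this step a reaction energy of -44.8 kcal/mol on the same geometries. ωB97M-V/def2-TZVP also gives this step a barrier of 13.8 kcal/mol, though there it is not clearly the better level.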